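Look at the groups on the reacting atoms in this reaction, `C[C:3](N)=[CH2:4].[H]/N=[CH:6]\ON>>[H]/N=[C:6](/ON)[CH2:4][CH:3](C)N`: an amino group and a methyl group sit on C3, and an imino group and an aminooxy group sit on C6. A carbon-carbon bond forms, a carbon-hydrogen bond forms, a carbon-hydrogen bond breaks and a carbon-carbon double bond becomes a single bond: this step and the other members of its class, steps that start from two molecules, taken from a public data set and computed anew, share this pattern of bonds. Of a structure only the changing bonds, and which of them have an atom in common, decide on membership; 10 non-hydrogen atoms is the largest member's size. What are the two molecules? The molecule `[CH2:4]=[C:3](C)N` is an alkene: C3 is doubly bonded to C4, and C4 is a methylene end. The molecule `[H]/N=[CH:6]\ON` has a single carbon, C6, which also bears the hydrogen H6, and the oxygen on C6 carries a terminal amino group. Which bonds change? C6-H6 breaks, H6 passes to C3, and C3-H6 forms. C4-C6 forms and joins the two molecules. C3-C4 drops to a single bond. What do the reacting atoms do at the saddle point? There C3, C4, C6 and H6 form a ring of four atoms. And what is new in the product, `[H]/N=[C:6](\[CH2:4][CH:3](C)N)ON`? It is one open chain, in which the methylene C4 links C6 to C3, and C3 now carries the former H6. On geometries from B3LYP-D3(BJ)/def2-SVP throughout: electronic energies in the gas phase, with barriers from the separated molecules. The barrier of this step: 60.0 kcal/mol at B3LYP/def2-SVP; 54.3 kcal/mol at B3LYP-D3(BJ)/def2-SVP; the move, -5.7 kcal/mol. Eight of ten of the 86 steps of its class computed alike show a move between -7.4 kcal/mol and -4.2 kcal/mol, with a median of -5.7 kcal/mol: this step lies inside that span. An estimate for a next step of the class computed alike: its barrier at B3LYP/def2-SVP and the class's median on top, 1.7 kcal/mol either way, for the barrier at B3LYP-D3(BJ)/def2-SVP; eight of ten or more of the counted steps bear that out. Taken as it is, this step's barrier at B3LYP/def2-SVP misses the one at B3LYP-D3(BJ)/def2-SVP by 5.7 kcal/mol; adding the median gives 54.3 kcal/mol and leaves 0.0 kcal/mol: within the allowance. This step is one of the 86 steps counted.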